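`C[C:6](=[O:2])/[C:8](O)=[CH:7]/N`

One bond has to be made: C7-O2. Nothing is broken outright. I start from `C[C:6](=[O:2])/[C:8](O)=[CH:7]/N` and I want `C[C:6]1=[C:8](O)[C@@H:7](N)[O:2]1`. O2 is the carbonyl oxygen on C6. C7 is the alkene carbon that carries the amino group. C8 sits between C6 and C7 and carries the hydroxyl group.

I walk through the drawn bonds. C7-O2 forms. C8-C7 drops to a single bond. C8-C6 rises to a double bond. C6-O2 drops to a single bond. So the chain O2, C6, C8, C7 closes on itself. The product as drawn holds a ring of four atoms, one of them oxygen. At the saddle point the reacting atoms form a ring of four atoms as well.

Now I need energies, and I fix the convention once: what follows is electronic energy at B3LYP-D3(BJ)/def2-SVP in the gas phase wherever nothing else is named, with each barrier counted from the minimum at the reactant end of the path. The saddle point and the minima on both sides were optimised there. Every other level is a single point on those structures.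

How high is the climb to closing this ring? The calculation finds a barrier in electronic energy above the minimum at the reactant end of the path at B3LYP-D3(BJ)/def2-SVP in the gas phase that comes to 42.0 kcal/mol. And where does the ring land against the open chain? For that I have a reaction energy in electronic energy between the minima at the two ends of the path at B3LYP-D3(BJ)/def2-SVP in the gas phase that comes to 35.1 kcal/mol.

How much does the barrier move when the level changes? I take the nearest name to begin with, the same level stripped of its correction term. There I get a barrier in electronic energy above the minimum at the reactant end of the path at B3LYP/def2-SVP//B3LYP-D3(BJ)/def2-SVP in the gas phase that comes to 41.6 kcal/mol. Against the starting level, going from B3LYP-D3(BJ)/def2-SVP to B3LYP/def2-SVP//B3LYP-D3(BJ)/def2-SVP, in electronic energy in the gas phase, moves the barrier, counted from the minimum at the reactant end of the path, by 0.4 kcal/mol, which counts as about the same. The ring closure itself comes with a reaction energy in electronic energy between the minima at the two ends of the path at B3LYP/def2-SVP//B3LYP-D3(BJ)/def2-SVP in the gas phase that comes to 34.3 kcal/mol.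

Next name. Single points on the same structures yield a barrier in electronic energy above the minimum at the reactant end of the path at M06-2X/def2-TZVP//B3LYP-D3(BJ)/def2-SVP in the gas phase that comes to 42.7 kcal/mol. As for the shift, going from B3LYP-D3(BJ)/def2-SVP to M06-2X/def2-TZVP//B3LYP-D3(BJ)/def2-SVP, in electronic energy in the gas phase, moves the barrier, counted from the minimum at the reactant end of the path, by 0.7 kcal/mol, which counts as about the same. Between the two ends I read a reaction energy in electronic energy between the minima at the two ends of the path at M06-2X/def2-TZVP//B3LYP-D3(BJ)/def2-SVP in the gas phase that comes to 30.6 kcal/mol.

One name is left. What does it make of the two ends? Its answer is a reaction energy in electronic energy between the minima at the two ends of the path at ωB97M-V/def2-TZVP//B3LYP-D3(BJ)/def2-SVP in the gas phase that comes to 30.0 kcal/mol. For the climb it returns a barrier in electronic energy above the minimum at the reactant end of the path at ωB97M-V/def2-TZVP//B3LYP-D3(BJ)/def2-SVP in the gas phase that comes to 40.4 kcal/mol. Set beside the level of the geometry, going from B3LYP-D3(BJ)/def2-SVP to ωB97M-V/def2-TZVP//B3LYP-D3(BJ)/def2-SVP, in electronic energy in the gas phase, lowers the barrier, counted from the minimum at the reactant end of the path, by 1.6 kcal/mol.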